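Two bonds matter in `C[C:2](=O)[C:4]1(C2OCCO2)[CH:8]=[CH:7][CH:6]=[CH:9]1>>C[C:2](=O)[C@H:8]1[C:4](C2OCCO2)=[CH:9][CH:6]=[CH:7]1`: C2-C8 has to form and C2-C4 has to break. C2 is the carbonyl carbon of the acetyl group. On the left it hangs on C4, the ring carbon that also carries the dioxolane ring. On the right it sits on C8, a neighbour of C4 in the five-membered ring, and C4 keeps the dioxolane ring. The double bonds of the ring have to move as well. C4-C9 rises to a double bond. C7-C6 rises to a double bond. C8-C7 drops to a single bond, and C6-C9 drops to a single bond. The step drawn here, read from left to right, is a [1,5]-sigmatropic shift of an acyl group around a cyclopentadiene ring.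

I have the saddle point and the minima on both sides, all optimised at B3LYP-D3(BJ)/def2-SVP in gas phase. Every other level is a single point on those same structures. Two questions are open. How high is the barrier for carrying the acetyl group from C4 to C8? And how far does that number differ from level to level?

I fix my baseline now: what follows is electronic energy at B3LYP-D3(BJ)/def2-SVP in the gas phase, with each barrier counted from the reactant at its lowest located minimum, wherever nothing else is named.

Shifts come before barriers, and I go one name after another. I begin with a change of basis set alone. With B3LYP-D3(BJ)/def2-SVP as the reference, B3LYP-D3(BJ)/6-31G(d)//B3LYP-D3(BJ)/def2-SVP moves the barrier, counted from the reactant at its lowest located minimum, by no more than 0.4 kcal/mol, in electronic energy in the gas phase: the two values count as about the same.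

Then a second functional, with two basis sets in turn. With B3LYP-D3(BJ)/def2-SVP as the reference, M06-2X/6-311+G(d,p)//B3LYP-D3(BJ)/def2-SVP moves the barrier, counted from the reactant at its lowest located minimum, by no more than 0.6 kcal/mol, in electronic energy in the gas phase: the two values count as about the same. With B3LYP-D3(BJ)/def2-SVP as the reference, M06-2X/def2-TZVP//B3LYP-D3(BJ)/def2-SVP moves the barrier, counted from the reactant at its lowest located minimum, by no more than 0.4 kcal/mol, in electronic energy in the gas phase: the two values count as about the same.

Then a third functional, again with two basis sets. With B3LYP-D3(BJ)/def2-SVP as the reference, ωB97X-D/6-311+G(d,p)//B3LYP-D3(BJ)/def2-SVP gives a barrier, counted from the reactant at its lowest located minimum, that is 1.7 kcal/mol higher, in electronic energy in the gas phase. With B3LYP-D3(BJ)/def2-SVP as the reference, ωB97X-D/def2-SVP//B3LYP-D3(BJ)/def2-SVP gives a barrier, counted from the reactant at its lowest located minimum, that is 1.8 kcal/mol higher, in electronic energy in the gas phase.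

Now I write down the barriers themselves, with the reference at the head of the same sequence. In the calculation, the barrier in electronic energy above the reactant at its lowest located minimum in the gas phase, always with the saddle point and the minima on both sides as optimised at B3LYP-D3(BJ)/def2-SVP, comes to 19.8 kcal/mol at B3LYP-D3(BJ)/def2-SVP, 19.4 kcal/mol at B3LYP-D3(BJ)/6-31G(d), 20.4 kcal/mol at M06-2X/6-311+G(d,p), 20.2 kcal/mol at M06-2X/def2-TZVP, 21.5 kcal/mol at ωB97X-D/6-311+G(d,p) and 21.6 kcal/mol at ωB97X-D/def2-SVP.

One end of the path remains. Where does the product lie against the reactant? I start from the reference, with a reaction energy of -2.6 kcal/mol at B3LYP-D3(BJ)/def2-SVP in the gas phase, in electronic energy, between the reactant and the product, each at its lowest located minimum. Beside it I put a reaction energy of -2.7 kcal/mol at B3LYP-D3(BJ)/6-31G(d)//B3LYP-D3(BJ)/def2-SVP in the gas phase, in electronic energy, between the reactant and the product, each at its lowest located minimum. The second functional's pair begins with a reaction energy of -1.7 kcal/mol at M06-2X/6-311+G(d,p)//B3LYP-D3(BJ)/def2-SVP in the gas phase, in electronic energy, between the reactant and the product, each at its lowest located minimum. Its partner is a reaction energy of -1.7 kcal/mol at M06-2X/def2-TZVP//B3LYP-D3(BJ)/def2-SVP in the gas phase, in electronic energy, between the reactant and the product, each at its lowest located minimum. The third functional's pair begins with a reaction energy of -1.7 kcal/mol at ωB97X-D/6-311+G(d,p)//B3LYP-D3(BJ)/def2-SVP in the gas phase, in electronic energy, between the reactant and the product, each at its lowest located minimum. I close the list with a reaction energy of -2.4 kcal/mol at ωB97X-D/def2-SVP//B3LYP-D3(BJ)/def2-SVP in the gas phase, in electronic energy, between the reactant and the product, each at its lowest located minimum.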